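The forecaster thought of a ring of six atoms on seeing `O=C(C(F)(F)F)/[CH:3]=[CH:7]\[O:8][CH2:5][C:4]#[CH:1]>>O=C(C(F)(F)F)[C@H:3]([CH:1]=[C:4]=[CH2:5])[CH:7]=[O:8]`. The step drawn here, read from left to right, is a propargyl Claisen-type [3,3]-sigmatropic rearrangement to an allene. What can be read off the drawing alone? C3 carries the trifluoroacetyl group and is double-bonded to C7. O8 links C7 to C5, and C5 carries the alkyne, with C1 as its terminal carbon. C3-C1 forms and O8-C5 breaks. C7-O8 rises to a double bond, C3-C7 drops to a single bond, C4-C1 drops from a triple to a double bond, and C5-C4 gains double-bond character.

What would it cost to reach the top of such a path? The forecaster reasoned that the trifluoroacetyl group would conjugate with the enol ether and steady the reactant. Part of that gain should be given up at the transition state, which should raise the barrier. The acyl group might accept negative character at C3, and that should soften the penalty. The linear alkyne would have to bend as C1 takes up its new bond, and the forecaster thought this would add a little to the cost. From these items the forecaster judged a figure for the barrier.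

What should the two changing bonds look like at the top? The forecaster pictured both changes running nearly in step. The forecaster expected O8-C5 to be stretched and C3-C1 to be still long. And where on the path should the top lie? The forecaster reasoned that the new carbonyl and the allene should make the step release energy, and that this should put the transition state near the middle.

Each of these questions now needs a number. The level is ωB97M-V/def2-TZVP//B3LYP-D3(BJ)/def2-SVP in the gas phase and the energies are given in electronic energy, unless something else is named; a barrier is counted from the reactant at its lowest located minimum. The balance of the whole step deserves a look ahead of the climb, and the calculation gives a -17.0 kcal/mol reaction energy in electronic energy between the separate, relaxed molecules of the two sides at ωB97M-V/def2-TZVP//B3LYP-D3(BJ)/def2-SVP in the gas phase. How high is the climb itself? The calculation arrives at a barrier in electronic energy above the reactant at its lowest located minimum at ωB97M-V/def2-TZVP//B3LYP-D3(BJ)/def2-SVP in the gas phase that comes to 30.8 kcal/mol. The blind forecast of 28.0 kcal/mol for the barrier in electronic energy above the reactant at its lowest located minimum at ωB97M-V/def2-TZVP//B3LYP-D3(BJ)/def2-SVP in the gas phase lies 2.8 kcal/mol under the calculated value.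

Can the structure at the top be taken as a saddle point? It has a single imaginary frequency of 481i cm-1. What shape does it take? The reacting atoms form a ring of six atoms, and the arrangement is s-cis: the carbonyl group on C3 has its oxygen on the same side of its bond to C3 as the double bond C3-C7.

Now the distances, one bond at a time. For the bond being made, the optimised structure places C3-C1 at 2.20 Å at the transition state, against C3-C1 at 1.52 Å at the product end of the path. The blind forecast of 2.25 Å for C3-C1 at the transition state is 0.05 Å longer than the calculated value and counts as a hit. For the bond being broken, the path offers O8-C5 at 1.44 Å at the reactant end of the path and then O8-C5 at 1.86 Å at the transition state. The forecast of 1.95 Å for O8-C5 is 0.09 Å longer than the calculated value and counts as a hit. Does one motion carry both bonds? C3-C1 makes up 48% of the stretching of the two forming and breaking bonds in the imaginary mode, and O8-C5 makes up 52% of the stretching of the two forming and breaking bonds in the imaginary mode.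

Distances alone leave the position on the path open, and bond orders have to be brought in. The charges are IAO charges and the bond orders are of Wiberg's kind, in the IAO basis, at B3LYP-D3(BJ)/def2-SVP. What of the bonds around the rest of the ring? The computed structure has a bond order of 1.47 for C7-O8 at the transition state, a bond order of 1.39 for C5-C4 and a bond order of 1.35 for C3-C7. The former alkyne has a bond order of 2.41 for C4-C1. And the charges on the atoms of the breaking bond? They begin as O8 with a charge of -0.28 e at the reactant end of the path and C5 with a charge of -0.07 e. They continue as O8 with a charge of -0.35 e at the transition state and C5 with a charge of -0.10 e.

That leaves the two bonds that define the step. The calculation has a bond order of 0.32 for C3-C1 and a bond order of 0.46 for O8-C5. How far have they come? C3-C1 has covered 33% of the way to its product bond order, and O8-C5 has covered 49% of the way to its product bond order. On average the two forming and breaking bonds stand at 41% of their change in bond order. The blind forecast that the transition state would be central holds: the saddle point is central.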